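Notes to self on `CC(C)/[CH:9]=[S+:7]/[O-:4].C/[CH:5]=[CH:6]\OC(F)(F)F>>CC(C)[C@@H:9]1[S:7][O:4][C@@H:5](C)[C@H:6]1OC(F)(F)F`. The forecaster thought that C9 would be the electrophilic end, next to the positive sulfur. It reasoned that the isopropyl group on C9 would stabilise the negative charge on oxygen only weakly.

Now the drawing itself. The step drawn here, read from left to right, is a 1,3-dipolar cycloaddition of a sulfine (a thiocarbonyl oxide) to an alkene. Partner A is `CC(C)/[CH:9]=[S+:7]/[O-:4]`, which bears O4, S7 and C9, and partner B is `C/[CH:5]=[CH:6]\OC(F)(F)F`, which bears C5 and C6. In partner A, C9 carries the isopropyl group and a double bond to S7, and S7 carries the positive formal charge with O4 as the negative end. In partner B a double bond joins C5 and C6; C5 carries the methyl group and C6 the trifluoromethoxy group. Two bonds form, C9-C6 and O4-C5. C9-S7 drops to a single bond, and C6-C5 drops to a single bond. The drawn product is a five-membered ring of C9, S7, O4, C5 and C6.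

Back to what the forecaster made of this. The forecaster judged that the oxygen on C6 would still donate into the double bond, though more weakly with the trifluoromethyl group attached. It concluded that partner B should be only a mildly electron-rich partner. The forecaster pictured C9 approaching C6 as the main interaction, with O4 trailing toward C5. It reasoned that the C9-C6 distance should be clearly shorter than the O4-C5 distance at the transition state. The carbon-carbon bond should be well on its way there, and the carbon-oxygen bond should have scarcely started. It argued that a sulfine would be a weak partner for ring closure and that a cis-disubstituted alkene would add reluctance of its own. The forecaster assumed an entropy cost for uniting two molecules on top of that, and it thought the free-energy barrier should reflect all of these. The forecaster concluded that the transition state would be central overall.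

So to the saddle point, one new bond at a time. The optimised structure has a C9-C6 distance of 2.19 Å at the transition state. The forecast of 2.15 Å for C9-C6 was 0.04 Å too short, which counts as a hit. For the other new bond the calculation has an O4-C5 distance of 2.16 Å. The forecast of 2.50 Å for O4-C5 was 0.34 Å too long. The path ends with a C9-C6 distance of 1.54 Å at the product end of the path and an O4-C5 distance of 1.42 Å.

Bond orders next. Bond orders are Wiberg bond orders in the IAO basis and charges are IAO charges, at B3LYP-D3(BJ)/def2-SVP. The new bonds appear with C9-C6 with a bond order of 0.38 at the transition state and O4-C5 with a bond order of 0.32. The bonds of the partners carry C9-S7 with a bond order of 1.32, C6-C5 with a bond order of 1.48 and S7-O4 with a bond order of 1.13. How far have the new bonds come along their way? C9-C6 stands at 39% of its change in bond order, and O4-C5 stands at 33% of its change in bond order. The two forming bonds have made 36% of their change in bond order on average. The blind forecast that the transition state would be central does not hold: this is an early transition state. The path runs in one stage.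

Frontier orbitals come next, one partner at a time. Partner A offers the HOMO of partner A at -6.7 eV at B3LYP-D3(BJ)/def2-SVP and the LUMO of partner A at -1.9 eV at B3LYP-D3(BJ)/def2-SVP. Partner B offers the HOMO of partner B at -7.0 eV at B3LYP-D3(BJ)/def2-SVP and the LUMO of partner B at 0.1 eV at B3LYP-D3(BJ)/def2-SVP. Of the two possible pairings, the gap from the HOMO of partner B to the LUMO of partner A at B3LYP-D3(BJ)/def2-SVP, 5.1 eV, is smaller than the gap from the HOMO of partner A to the LUMO of partner B at B3LYP-D3(BJ)/def2-SVP, 6.8 eV. Then the charge passing between the molecules: partner B has given up 0.07 e of charge at the transition state, and partner A has taken up 0.07 e of charge at the transition state.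

Energies now. The level is ωB97M-V/def2-TZVP//B3LYP-D3(BJ)/def2-SVP in the gas phase and the energies are given in free energy (harmonic, 1 M), unless something else is named; a barrier is counted from the separated molecules. What does it cost to bring the partners into the saddle-point geometry, and what comes back from their contact? The 14.5 kcal/mol of electronic energy to distort partner A, the 9.9 kcal/mol of electronic energy to distort partner B and the electronic interaction energy of -15.4 kcal/mol between them add up to the barrier of 9.0 kcal/mol in electronic energy above the separated molecules at B3LYP-D3(BJ)/def2-SVP in the gas phase. How does that barrier respond to a surrounding continuum? Going from the gas phase to the SMD (solvation model based on density) continuum model of toluene at B3LYP-D3(BJ)/def2-SVP, in electronic energy, raises the barrier, counted from the separated molecules, by 1.5 kcal/mol. Going from the gas phase to the SMD (solvation model based on density) continuum model of acetonitrile at B3LYP-D3(BJ)/def2-SVP, in electronic energy, raises the barrier, counted from the separated molecules, by 2.0 kcal/mol.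

The step as a whole comes with a reaction energy of -18.6 kcal/mol in free energy (harmonic, 1 M) between the separate, relaxed molecules of the two sides at ωB97M-V/def2-TZVP//B3LYP-D3(BJ)/def2-SVP in the gas phase. Last comes the climb itself. The barrier in free energy (harmonic, 1 M) above the separated molecules in the gas phase, always with the saddle point and the minima on both sides as optimised at B3LYP-D3(BJ)/def2-SVP, comes to 21.2 kcal/mol at B3LYP-D3(BJ)/def2-SVP, 21.3 kcal/mol at PBE0-D3(BJ)/def2-SVP, 30.2 kcal/mol at PBE0-D3(BJ)/def2-TZVP, 35.6 kcal/mol at ωB97X-D/def2-TZVP and 32.5 kcal/mol at ωB97M-V/def2-TZVP. The blind forecast of 28.0 kcal/mol for the barrier in free energy (harmonic, 1 M) above the separated molecules at ωB97M-V/def2-TZVP//B3LYP-D3(BJ)/def2-SVP in the gas phase was 4.5 kcal/mol too low.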